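A forecaster working blind had the structures, the bonds that change, and the level and medium of the calculation; every number of the calculation stayed hidden from it. The step as drawn is `C[c:3]1[cH:8][cH:2]c(=O)o[cH:5]1.c1coc([C:9]#[CH:6])n1>>C[C:3]1=[CH:8][C@H:2]2C(=O)O[C@@H:5]1[CH:6]=[C:9]2c1ncco1`. As drawn, from left to right, this step is a Diels-Alder reaction of a 2-pyrone with an alkyne. Partner A is `C[c:3]1[cH:8][cH:2]c(=O)o[cH:5]1`, which bears C2, C3, C5 and C8, and partner B is `[CH:6]#[C:9]c1ncco1`, which bears C6 and C9. In partner A the carbons C2, C8, C3 and C5 run as a chain around the ring. C2 is joined to the carbonyl carbon, C5 is joined to the ring oxygen, and C3 bears the methyl group. In partner B, C6 is the terminal alkyne carbon and C9 carries the oxazole ring. Two bonds form, C2-C9 and C5-C6, and no bond is drawn as breaking. In the drawn product a double bond joins C8 and C3, and another joins C6 and C9. The ester group stays intact and ends up as a bridge of the bicyclic product.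

The forecaster reasoned that the lactone carbonyl would drain the pyrone ring and leave an electron-poor diene. It argued that the main cost would be the loss of delocalization in that ring. The alkyne partner would then have to supply electron density, and a terminal alkyne conjugated to an oxazole was expected to do so only weakly. The forecaster judged this pairing to be mismatched. The barrier was therefore expected to lie above that of an activated diene meeting an activated partner. The forecaster thought that C6 would be the more nucleophilic end of the alkyne. C5 should be the most electrophilic end of the diene, through vinylogous conjugation with the carbonyl. C5-C6 was accordingly expected to be the shorter of the two forming bonds, and C2-C9 was expected to be the longer. The forecaster concluded that the transition state should be central.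

The shape of the path comes first. Along the path the bonds change in one stage. One convention covers the energies from here on: energies are given in electronic energy at B3LYP-D3(BJ)/def2-TZVP//B3LYP-D3(BJ)/def2-SVP in the gas phase, unless something else is named, and a barrier is counted from the separated molecules. Between the two ends of the step the calculation places a -37.9 kcal/mol reaction energy in electronic energy between the separate, relaxed molecules of the two sides at B3LYP-D3(BJ)/def2-TZVP//B3LYP-D3(BJ)/def2-SVP in the gas phase. The separated partners offer their frontier orbitals, with the HOMO of partner A at -6.5 eV at B3LYP-D3(BJ)/def2-SVP and the LUMO of partner A at -1.8 eV at B3LYP-D3(BJ)/def2-SVP. Partner B has the HOMO of partner B at -6.8 eV at B3LYP-D3(BJ)/def2-SVP and the LUMO of partner B at -1.3 eV at B3LYP-D3(BJ)/def2-SVP. The gap from the HOMO of partner A to the LUMO of partner B at B3LYP-D3(BJ)/def2-SVP, 5.2 eV, and the gap from the HOMO of partner B to the LUMO of partner A at B3LYP-D3(BJ)/def2-SVP, 5.0 eV, are about the same.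

The climb to the saddle point divides into distortion of each partner and interaction between them, and the 17.4 kcal/mol of electronic energy to distort partner A, the 14.3 kcal/mol of electronic energy to distort partner B and the electronic interaction energy of -15.6 kcal/mol between them add up to the barrier of 16.1 kcal/mol in electronic energy above the separated molecules at B3LYP-D3(BJ)/def2-SVP in the gas phase. A continuum medium enters next: going from the gas phase to a conductor-like polarizable continuum model of acetonitrile at B3LYP-D3(BJ)/def2-SVP, in electronic energy, raises the barrier, counted from the separated molecules, by 1.4 kcal/mol. For the height of the barrier across functionals and basis sets, the barrier in electronic energy above the separated molecules in the gas phase, always with the saddle point and the minima on both sides as optimised at B3LYP-D3(BJ)/def2-SVP, comes to 16.1 kcal/mol at B3LYP-D3(BJ)/def2-SVP, 15.5 kcal/mol at B3LYP-D3(BJ)/6-31G(d), 19.2 kcal/mol at M06-2X/6-311+G(d,p), 13.7 kcal/mol at PBE0-D3(BJ)/def2-SVP and 19.5 kcal/mol at B3LYP-D3(BJ)/def2-TZVP. The blind forecast of 24.0 kcal/mol for the barrier in electronic energy above the separated molecules at B3LYP-D3(BJ)/def2-TZVP//B3LYP-D3(BJ)/def2-SVP in the gas phase lies 4.5 kcal/mol over the calculated value.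

The optimised saddle point has C2-C9 measuring 2.34 Å at the transition state. The forecast of 2.45 Å for C2-C9 is 0.11 Å longer than the calculated value and counts as a hit. At the other end of the alkyne the structure has C5-C6 measuring 2.17 Å. The forecast of 2.15 Å for C5-C6 is 0.02 Å shorter than the calculated value and counts as a hit. The path finishes with C2-C9 measuring 1.53 Å at the product end of the path and C5-C6 measuring 1.52 Å.

How far the electrons have moved at the saddle point is a separate question. For that question, bond orders are Wiberg bond orders in the IAO basis and charges are IAO charges, at B3LYP-D3(BJ)/def2-SVP. The two new contacts carry a C2-C9 bond order of 0.26 at the transition state and a C5-C6 bond order of 0.36. Inside the ring of partner A the calculation finds a C8-C3 bond order of 1.40, a C2-C8 bond order of 1.44 and a C3-C5 bond order of 1.35. The alkyne unit of partner B has a C9-C6 bond order of 2.38. Between the partners, partner A has given up 0.08 e of charge at the transition state, and partner B has taken up 0.08 e of charge at the transition state. The forecast that the alkyne would supply electron density does not hold at this level: the net flow runs the other way. Expressed as progress, C2-C9 has made 27% of its change in bond order at the transition state, and C5-C6 has made 35% of its change in bond order. On average the two forming bonds stand at 31% of their change in bond order, and the structure has a synchronicity of 0.87 at the transition state. The blind forecast that the transition state would be central does not hold: this is an early transition state. On the same geometries the more reliable ωB97M-V/def2-TZVP gives this step a barrier of 20.6 kcal/mol and a reaction energy of -46.6 kcal/mol.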